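The bonds to make and break stand in this drawing: `C[C:3](=[O:8])[C@@H:2](C1CCCC1)[SiH3:6]>>C/[C:3]([O:8][SiH3:6])=[CH:2]/C1CCCC1`. Si6-O8 forms. Si6-C2 breaks. I read the rest off the same drawing. C2-C3 rises to a double bond. C3-O8 drops to a single bond. C2 carries a hydrogen, the cyclopentyl group and the silyl group. C3 carries the methyl group, and that group stays put. The three hydrogens on Si6 stay on Si6.

The step drawn here, read from left to right, is a 1,3-shift of a silyl group from carbon to oxygen.

Now my questions. How high is the saddle point between these two structures? How far does that number move when I change the kind of energy? How far does it move when I change the zero of the count? And where does the step end?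

I need a convention before I quote any energy. Barriers are counted from the reactant at its lowest located minimum; unless something else is named they are given in electronic energy, in the gas phase, at ωB97M-V/def2-TZVP//B3LYP-D3(BJ)/def2-SVP. I start there, and the calculation finds a barrier in electronic energy above the reactant at its lowest located minimum at ωB97M-V/def2-TZVP//B3LYP-D3(BJ)/def2-SVP in the gas phase that comes to 31.0 kcal/mol.

I go on to the next kind of energy on my list. With the zero-point term included, I write down a barrier in electronic energy with zero-point energy above the reactant at its lowest located minimum at ωB97M-V/def2-TZVP//B3LYP-D3(BJ)/def2-SVP in the gas phase that comes to 30.5 kcal/mol. Enthalpy is next, and I note a barrier in enthalpy above the reactant at its lowest located minimum at ωB97M-V/def2-TZVP//B3LYP-D3(BJ)/def2-SVP in the gas phase that comes to 30.0 kcal/mol. Then I move to free energy, where the step has a barrier in free energy (harmonic, 1 atm) above the reactant at its lowest located minimum at ωB97M-V/def2-TZVP//B3LYP-D3(BJ)/def2-SVP in the gas phase that comes to 31.0 kcal/mol. The low modes can be handled another way, and I take a barrier in free energy (low modes after Grimme, 1 atm) above the reactant at its lowest located minimum at ωB97M-V/def2-TZVP//B3LYP-D3(BJ)/def2-SVP in the gas phase that comes to 31.0 kcal/mol.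

One choice remains. The standard state of a free energy says at what pressure, or for a dissolved species at what concentration, each species is counted. I change that choice and get a barrier in free energy (harmonic, 1 M) above the reactant at its lowest located minimum at ωB97M-V/def2-TZVP//B3LYP-D3(BJ)/def2-SVP in the gas phase that comes to 31.0 kcal/mol. I make both changes at once and arrive at a barrier in free energy (low modes after Grimme, 1 M) above the reactant at its lowest located minimum at ωB97M-V/def2-TZVP//B3LYP-D3(BJ)/def2-SVP in the gas phase that comes to 31.0 kcal/mol.

Now the zero of the count. The path has a minimum of its own at the reactant end. Here the step has a barrier in electronic energy above the minimum at the reactant end of the path at ωB97M-V/def2-TZVP//B3LYP-D3(BJ)/def2-SVP in the gas phase that comes to 30.9 kcal/mol.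

Last question: where does the step lead? The step has a reaction energy in electronic energy between the minima at the two ends of the path at B3LYP-D3(BJ)/def2-SVP in the gas phase that comes to -5.8 kcal/mol. It also has a reaction energy in electronic energy between the minima at the two ends of the path at ωB97M-V/def2-TZVP//B3LYP-D3(BJ)/def2-SVP in the gas phase that comes to -8.1 kcal/mol.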